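Start with the ring of atoms in which the bonds change, and to find it, write the reaction down: `CC(=O)[C:4]#[N+:7][O-:8].N#C/[CH:1]=[CH:3]/C(F)(F)F>>CC(=O)[C:4]1=[N:7][O:8][C@H:1](C#N)[C@H:3]1C(F)(F)F`. Which atoms make up that ring? At the saddle point the reacting atoms form a ring of five: C4, N7 and O8 from the nitrile oxide, C1 and C3 from the alkene. Now take the partners one at a time. In the nitrile oxide `CC(=O)[C:4]#[N+:7][O-:8]` the chain runs C4, N7, O8. C4 carries the acetyl group and is triple-bonded to N7, N7 bears a formal plus charge, and O8 bears a formal minus charge. In the alkene `N#C/[CH:1]=[CH:3]/C(F)(F)F` the double bond joins C1, which carries the cyano group, to C3, which carries the trifluoromethyl group.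

What has to happen? The two ends of the chain, C4 and O8, must each bond to a carbon of the alkene. You can pair these ends with the two alkene carbons in two ways, and the product `CC(=O)[C:4]1=[N:7][O:8][C@H:1](C#N)[C@H:3]1C(F)(F)F` shows you which one this reaction takes: C4 is bonded to C3, and O8 is bonded to C1. Those two new bonds, C4-C3 and O8-C1, form in the same step. And the old bonds? C3-C1 drops to a single bond, and C4-N7 drops to a double bond. The formal charges on N7 and O8 are gone in the product. The product as drawn has a five-membered ring, closed through O8, N7, C4, C3 and C1.

How high is the barrier to this step? Energies are electronic, at B3LYP-D3(BJ)/def2-SVP; the barrier is counted from the complex of the two partners; each number in a solvent rests on single points at the gas-phase geometries and is set against the gas phase; 0.5 kcal/mol or less counts as about the same. For this step the calculation finds a barrier of 12.6 kcal/mol in the gas phase. With the conductor-like model, acetonitrile lowers the barrier by 0.4 kcal/mol; toluene lowers it by 0.2 kcal/mol: both count as about the same as in the gas phase. C1 carries its cyano group into the product, and C3 its trifluoromethyl group. With SMD, acetonitrile lowers the barrier by 0.3 kcal/mol; toluene raises it by 0.4 kcal/mol: both count as about the same as in the gas phase. C4 keeps its acetyl group in the same way. The two continuum models part most for toluene: SMD gives a barrier 0.6 kcal/mol higher than the conductor-like model. Charges are IAO charges. The labelled atoms are C4, N7 and O8 of the nitrile oxide and C1 and C3 of the alkene: C4-C3 and O8-C1 form, C3-C1 drops to a single bond, C4-N7 drops to a double bond, and N7-O8 is drawn single on both sides. The labelled atoms bear 0.18 e less charge, whatever its sign, at the transition state than at the reactant end of the path. In every 100 steps computed alike whose labelled atoms bear over 0.10 e less charge, signs aside, at the transition state, acetonitrile in the conductor-like model lowers the barrier in 31, raises it in 34 and leaves it about the same in 35: this step belongs to the 35 with about the same barrier; in SMD acetonitrile leaves this step's barrier about the same.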